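Here is the step on the board: `CC[N+:4](=[CH2:6])[O-:3].O=C[CH:2]=[CH2:8]>>CC[N:4]1[CH2:6][CH2:8][C@H:2](C=O)[O:3]1`. Let us read the reacting atoms and what sits on them. N4 carries an ethyl group and a formal positive charge. It is bonded to O3, which carries the formal negative charge, and by a double bond to C6, a methylene carbon. In the other partner, C2 carries a formyl group and is joined by a double bond to C8, a methylene end. The step drawn here, read from left to right, is a 1,3-dipolar cycloaddition of a nitrone to an alkene.

Comparing the two sides, we see that two bonds form, C6-C8 and O3-C2. C6-N4 drops to a single bond, and C8-C2 drops to a single bond as well. A ring of five atoms closes in the drawn product, running N4, C6, C8, C2, O3 and back to N4. N4 keeps its ethyl group there and C2 keeps its formyl group, so the new ring carries one substituent on each of these two atoms. The path on our board is the exo one, and the reference group on the alkene is the formyl group.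

Now we walk along that path from the reactant end, and we fix our terms as we set out. Here the level is B3LYP-D3(BJ)/def2-SVP in the gas phase, energies are told in electronic energy and a barrier is measured from the complex of the two partners, save where something else is named. The bond orders are of Wiberg's kind, in the IAO basis.

Our eyes go to the pairs C6 with C8 and O3 with C2: the point at 1% of the stretch of the path in which the bonds change has an electronic energy at B3LYP-D3(BJ)/def2-SVP in the gas phase of 1.9 kcal/mol above the complex of the two partners, with 2.77 Å for C6-C8 (bond order 0.07), 2.63 Å for O3-C2 (0.05). Where does the transition state lie? The transition state comes at 43% of the stretch of the path in which the bonds change. For that structure the climb comes out as a barrier of 8.8 kcal/mol at B3LYP-D3(BJ)/def2-SVP in the gas phase, in electronic energy, above the complex of the two partners. Beside it stands a barrier of 13.3 kcal/mol at ωB97M-V/def2-TZVP//B3LYP-D3(BJ)/def2-SVP in the gas phase, in electronic energy, above the complex of the two partners.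

How far have the two forming bonds come at that point? Early or late is judged here by the bond orders: on average the two forming bonds have come 37% of their way at the transition state (early under 40%, late over 60%), which makes it early; the place on the way, in per cent of the stretch, is a second measure. Which of the two, C6-C8 or O3-C2, has come further there? C6-C8 is further along than O3-C2 at the transition state. And do the two new bonds change together, or one after the other? Along the path C6-C8 changes before O3-C2. At which place on the stretch does each reach the middle of its change? C6-C8 has made half of its change by 44% of the stretch of the path in which the bonds change, and O3-C2 has made half of its change by 68% of that stretch. Along the path the bonds change in one stage.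

We return once more to C6-C8 and O3-C2: the point at 99% of the stretch of the path in which the bonds change has an electronic energy at B3LYP-D3(BJ)/def2-SVP in the gas phase of 14.6 kcal/mol below the complex of the two partners, with 1.55 Å for C6-C8 (bond order 0.97), 1.59 Å for O3-C2 (0.85). From the point at 99% of that stretch the energy has 5.9 kcal/mol yet to fall to the minimum at the product end of the path. For the whole step the calculation gives a -20.5 kcal/mol reaction energy at B3LYP-D3(BJ)/def2-SVP in the gas phase, in electronic energy, between the minima at the two ends of the path.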